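The structures as drawn already say a good deal. `C/[N:4]=[N+:2](/C)[O-:9]` carries a methyl group on each nitrogen. N4 is drawn with a double bond to N2, and N2 also holds O9, with the formal positive charge on N2 and the formal negative charge on O9. The three atoms N4, N2 and O9 thus form a chain with a methyl group on each nitrogen and nothing further on the oxygen. `CO[C:7]#[CH:6]` is a terminal alkyne: C6 carries a hydrogen, C7 carries the methoxy group, and the two are joined by a triple bond.

In `CO[C:7]1=[CH:6][N:4](C)[N:2](C)[O:9]1` the two molecules have joined into a five-membered ring. Going round it from C7, the atoms are C6, N4, N2 and O9. The methoxy group stays on C7 and each methyl group stays on its nitrogen. Two bonds form, N4-C6 and O9-C7, so each end of the alkyne is tied to one end of the chain. C7 then holds two oxygens, the one of the methoxy group and O9, and C6 holds its hydrogen and N4. N4-N2 drops to a single bond. C6-C7, triple in the alkyne, is drawn double in the ring. N2-O9 is drawn single on both sides, and the product is drawn with no formal charges.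

The drawings leave three matters open. How high is the barrier? Where along the path does the transition state lie? Do N4-C6 and O9-C7 change together, or one after the other?

Answering these takes energies, and one convention applies throughout: unless something else is named, an energy here is an electronic energy at B3LYP-D3(BJ)/def2-SVP in the gas phase, and a barrier is counted from the complex of the two partners. For the changing bonds, the bond orders are of Wiberg's kind, in the IAO basis.

The place to start is the reactant end of the path, with the two gaps that must close in view, between N4 and C6 and between O9 and C7. 1% into the stretch of the path in which the bonds change, the electronic energy at B3LYP-D3(BJ)/def2-SVP in the gas phase stands at 14.4 kcal/mol above the complex of the two partners; N4-C6 is 2.51 Å long (bond order 0.06), O9-C7 is 2.47 Å long (0.06).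

Where, then, is the top of the climb? The transition state lies at 41% of the stretch of the path in which the bonds change, and judged by how far the bond changes have come, the transition state is early. The height of that saddle point comes out as a barrier of 28.4 kcal/mol in electronic energy above the complex of the two partners at B3LYP-D3(BJ)/def2-SVP in the gas phase, beside a barrier of 32.3 kcal/mol in electronic energy above the complex of the two partners at ωB97M-V/def2-TZVP//B3LYP-D3(BJ)/def2-SVP in the gas phase.

The next thing to look at is the sequence of the two new bonds. In the calculation, N4-C6 is half changed at 47% of the stretch of the path in which the bonds change, and O9-C7 is half changed at 56% of that stretch. Along the whole route, the path has a single stage.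

What remains is the product side of the saddle point, where the ring of the drawing is taking shape. The same two distances and the energy are again the things to read there. 73% into the stretch of the path in which the bonds change, the electronic energy at B3LYP-D3(BJ)/def2-SVP in the gas phase stands at 7.3 kcal/mol above the complex of the two partners; N4-C6 is 1.69 Å long (bond order 0.84), O9-C7 is 1.78 Å long (0.71).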